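What can be read off the two structures before any energy is asked for? The reactant `CN[c:3]1[n:7][nH:8]c[cH:2]1` is a five-membered ring with two adjacent nitrogen atoms, N7 and N8. C3 carries the methylamino group and is bonded in the ring to N7 on one side and to C2 on the other. C2 carries the hydrogen H2, and N8 carries a hydrogen of its own. In the product `CN[C@@H:3]1[N-:7][NH:8]C=[C+:2]1` the former H2 stands on C3. So C2-H2 breaks and C3-H2 forms, a shift of hydrogen between two neighbouring ring carbons. As drawn, C2 is left with a positive formal charge and N7 with a negative one, and C3 becomes a stereocentre with four single bonds. At the saddle point the reacting atoms C2, C3 and H2 form a ring of three atoms.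

How high does such a shift lie, and how does the product compare with the reactant? A convention has to be fixed for that: energies are given in electronic energy at B3LYP-D3(BJ)/def2-SVP in the gas phase, unless something else is named, and a barrier is counted from the minimum at the reactant end of the path. For the climb the calculation gives a barrier of 93.0 kcal/mol in electronic energy above the minimum at the reactant end of the path at B3LYP-D3(BJ)/def2-SVP in the gas phase. Between the two ends it gives a reaction energy of 92.0 kcal/mol in electronic energy between the minima at the two ends of the path at B3LYP-D3(BJ)/def2-SVP in the gas phase.

How far does the number depend on the level named with it? The sceptic starts with the same functional stripped of its dispersion term, for which the calculation gives a barrier of 93.2 kcal/mol in electronic energy above the minimum at the reactant end of the path at B3LYP/def2-SVP//B3LYP-D3(BJ)/def2-SVP in the gas phase. For the reaction it gives a reaction energy of 92.5 kcal/mol in electronic energy between the minima at the two ends of the path at B3LYP/def2-SVP//B3LYP-D3(BJ)/def2-SVP in the gas phase. As for the term itself, at B3LYP-D3(BJ)/def2-SVP, in electronic energy, the D3(BJ) dispersion term moves the barrier, counted from the minimum at the reactant end of the path, by 0.3 kcal/mol, which counts as about the same.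

What does another functional with another basis set give? The calculation yields a barrier of 92.6 kcal/mol in electronic energy above the minimum at the reactant end of the path at M06-2X/def2-TZVP//B3LYP-D3(BJ)/def2-SVP in the gas phase, and a reaction energy of 91.8 kcal/mol in electronic energy between the minima at the two ends of the path at M06-2X/def2-TZVP//B3LYP-D3(BJ)/def2-SVP in the gas phase. Against the geometry's own level, going from B3LYP-D3(BJ)/def2-SVP to M06-2X/def2-TZVP//B3LYP-D3(BJ)/def2-SVP, in electronic energy in the gas phase, moves the barrier, counted from the minimum at the reactant end of the path, by 0.4 kcal/mol, which counts as about the same.

And the remaining functional? Here the calculation gives a barrier of 90.2 kcal/mol in electronic energy above the minimum at the reactant end of the path at ωB97M-V/def2-TZVP//B3LYP-D3(BJ)/def2-SVP in the gas phase. For the reaction it gives a reaction energy of 89.4 kcal/mol in electronic energy between the minima at the two ends of the path at ωB97M-V/def2-TZVP//B3LYP-D3(BJ)/def2-SVP in the gas phase. Set beside the starting value, going from B3LYP-D3(BJ)/def2-SVP to ωB97M-V/def2-TZVP//B3LYP-D3(BJ)/def2-SVP, in electronic energy in the gas phase, lowers the barrier, counted from the minimum at the reactant end of the path, by 2.8 kcal/mol.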